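Exam question: trace the step `CCC[N+:9]([B-:3](F)(F)[CH2:4][CH:8]=[CH2:5])=[CH2:1]>>CCC[N:9]([B:3](F)F)[CH2:1][CH2:5][CH:8]=[CH2:4]` along its path, from the structures to the barrier and the reaction energy.

Six atoms make up the ring in which the bonds change: C1, N9, B3, C4, C8 and C5, taken round the ring, with C5 and C1 as the pair that closes it. In the reactant `[CH2:5]=[CH:8][CH2:4][B-:3](F)(F)[N+:9](=[CH2:1])CCC`, N9 and B3 are bonded to each other; N9 bears the formal plus charge and B3 the formal minus charge. N9 also carries the propyl group and is joined by a double bond to C1, a methylene end. B3 carries two fluorine atoms and the chain C4, C8, C5, in which C4 is the methylene group on boron and C8 and C5 share a double bond.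

Reading the two sides of the arrow against each other, C5-C1 forms and C4-B3 breaks. C8-C4 rises to a double bond, C5-C8 drops to a single bond and N9-C1 drops to a single bond. In the product `[CH2:4]=[CH:8][CH2:5][CH2:1][N:9](CCC)[B:3](F)F`, N9 carries the propyl group, B3 and C1, and the formal charges are gone. B3 keeps both fluorine atoms and has lost the chain. C1 is bonded to C5, and the double bond of the chain now joins C8 and C4. The allyl chain is therefore attached through C5 in the product and through C4 in the reactant.

As drawn, from left to right, this step is a transfer of the allyl group from boron to the imine carbon within the adduct of an allylborane with an imine, over a ring of six, giving an aminoborane.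

What remains open is how high the barrier stands and where the transition state lies. Unless something else is named, an energy here is an electronic energy at B3LYP-D3(BJ)/def2-SVP in the gas phase and a barrier is counted from the minimum at the reactant end of the path. The charges are IAO charges and the bond orders are of Wiberg's kind, in the IAO basis. The path runs in one stage.

Take C5-C1, the bond that forms, and C4-B3, the bond that breaks. 26% of the way along the stretch of the path in which the bonds change, the electronic energy at B3LYP-D3(BJ)/def2-SVP in the gas phase lies 7.2 kcal/mol above the minimum at the reactant end of the path; C5-C1 measures 2.42 Å (bond order 0.16), C4-B3 measures 1.73 Å (0.74).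

Where does the transition state lie? The transition state is reached at 46% of the stretch of the path in which the bonds change. Judged by how far the bond changes have come at the transition state, 42% on average (under 40% early, over 60% late), the transition state is central; the per cent of the stretch says where it lies on the way, which is another measure. The calculation has the six atoms of the ring at the saddle point in a boat, as in the boat form of cyclohexane.

How high is that saddle point? The calculation finds a barrier that comes to 11.1 kcal/mol in electronic energy above the minimum at the reactant end of the path at B3LYP-D3(BJ)/def2-SVP in the gas phase. Beside it stands a barrier that comes to 15.3 kcal/mol in electronic energy above the minimum at the reactant end of the path at ωB97M-V/def2-TZVP//B3LYP-D3(BJ)/def2-SVP in the gas phase.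

Back to C5 and C1, and to C4 and B3. 97% of the way along the stretch of the path in which the bonds change, the electronic energy at B3LYP-D3(BJ)/def2-SVP in the gas phase lies 14.2 kcal/mol below the minimum at the reactant end of the path; C5-C1 measures 1.59 Å (bond order 0.94), C4-B3 measures 2.56 Å (0.06).

The path goes on beyond the point at 97% of that stretch: the energy there is still 9.7 kcal/mol above the minimum at the product end of the path. The step has a -23.9 kcal/mol reaction energy in electronic energy between the minima at the two ends of the path at B3LYP-D3(BJ)/def2-SVP in the gas phase.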